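How high is the barrier in this step? I turn to the drawing.

`[Pd+:3]<-1([CH2:1][CH2:5]c2ccccc2/C=C2/C(=C(C(=O)O2)Br)c2cc(ccc2OC)C)<-[P:2](c2c(cccc2)[P:6]1(C)C)(C)C>>[PdH+:3]<-1<-2(<-[P:6](C)(c3c([P:2]1(C)C)cccc3)C)<-[CH2:1]=[CH:5]2c1ccccc1/C=C1/C(=C(Br)C(O1)=O)c1c(ccc(C)c1)OC`

The change drawn is a beta-hydride elimination at cationic palladium. I want one consistent origin for every figure. Behind energies and structures stands a neural network potential, OrbMol v2. Now I read what sits on the metal. In the starting complex Pd3 bears bis(dimethylphosphino)benzene. I see P2 and P6 both reaching Pd3 from one benzene ring, each with two methyl groups. C1 is a methylene carbon bonded to Pd3 and to C5. C5 carries a benzene ring, and the neighbouring position on that ring leads through a carbon-carbon double bond to a lactone ring. That lactone carries a bromine atom and a phenyl ring with methoxy and methyl groups. At the start H5 and C5 are held by Pd3 in an agostic contact, which the drawing omits. By the drawing, Pd3-H5 forms, and C5-H5 breaks; C5 joins Pd3 as part of the bound alkene. On Pd3, C1 lies opposite P6 at the start and the former H5 opposite P2 at the end, and no rearranged form was calculated. The whole carries a single positive charge in all, and no counterion was included.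

A forecaster saw the structures, the kind of step and a remark on the starting form, and no number. It reasoned that the start was already an agostic cation, with the bond from C5 to H5 stretched and leaning on the electron-poor metal, so most of the approach had been paid for and only a small slide of H5 onto Pd3 remained. It judged that the tight chelate and the positive charge kept the metal square and hungry for the hydride, while the alkene sat well opposite P6. It worried that H5 ended opposite P2, a poor pairing of two strong donors that pushed the hydride product up. It weighed the aryl ring on C5, which stabilised the developing alkene by conjugation, yet whose bulk weakened the metal's hold on the alkene and whose ortho substituent twisted it out of plane. It treated the remote butenolide and methoxyaryl groups as mostly spectators. It concluded that the alkene hydride lay slightly above the agostic minimum behind a small barrier, and that the saddle point came late, with Pd3-H5 almost at a hydride distance and C5-H5 largely broken.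

Now I turn to the calculation. OrbMol v2 approximates ωB97M-V/def2-TZVPD, and a small network trained at this level on similar steps corrected its electronic energies. I set my scale. Counting starts at the starting minimum, with gas-phase electronic energy. The computation finds a barrier of 3.3 kcal/mol. The barrier rests on one starting conformer. The guess for the barrier, 4.5 kcal/mol, ended up 1.2 kcal/mol too high. Counted from the start, the final form is 1.0 kcal/mol lower. On the end minus the start the forecaster named 2.0 kcal/mol, which is 3.0 kcal/mol too high. I note how these energies are built. The electronic energies contain no zero-point energy, while a hydrogen moves in this step.

I follow the hydrogen first. C5-H5 goes from 1.19 Å before the step to 1.68 Å in the transition state. For C5-H5 at the saddle point the forecast came to 1.52 Å, 0.16 Å too short. At the saddle point Pd3-H5 is 1.59 Å, after the step 1.57 Å. On Pd3-H5 at the saddle point the forecaster gave 1.60 Å, which is 0.01 Å too long. Then I follow the two carbons. Before the step Pd3-C5 is 2.34 Å, at the transition state 2.29 Å. Pd3-C1 measures 2.16 Å at the saddle, against 2.04 Å before the step and 2.30 Å after the step. Before the step C1-C5 is 1.49 Å, at the transition state 1.41 Å, after the step 1.37 Å. I finish on the phosphorus atoms. At the saddle point Pd3-P6 measures 2.27 Å; it is 2.34 Å before the step and 2.23 Å after the step. Pd3-P2 is 2.31 Å at the saddle, against 2.23 Å before the step and 2.34 Å after the step. That is all I have for this one step. The earlier and later steps of the cycle were not calculated.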